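The hydrogen member: `O=[C:11]1[O:4][C@@H:8]2[CH:5]=[CH:6][C@@:1]1(F)[CH:3]=[CH:7]2>>O=[C:11]=[O:4].F[c:1]1[cH:6][cH:5][cH:8][cH:7][cH:3]1`. The 4-nitrophenyl member: `O=[N+]([O-])c1ccc([C:3]2=[CH:7][C@H:8]3[O:4][C:11](=O)[C@:1]2(F)[CH:6]=[CH:5]3)cc1>>O=[C:11]=[O:4].O=[N+]([O-])c1ccc(-[c:3]2[c:1](F)[cH:6][cH:5][cH:8][cH:7]2)cc1`. The two reactions shown share their class: either one, taken from left to right as drawn, is a retro-Diels-Alder loss of carbon dioxide from the bicyclic adduct of a 2-pyrone and an alkyne.

Same frame in the hydrogen member and the 4-nitrophenyl member: one bicyclic molecule on the left-hand side; carbon dioxide and a fluorine-bearing benzene ring on the right-hand side. On the left, bridgeheads C1 and C8 are linked by three bridges: the ester bridge through C11 and O4, the alkene bridge C6-C5, and the alkene bridge C3-C7. Fluorine is on C1.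

Two bonds break, C1-C11 and C8-O4, and the ester bridge leaves as carbon dioxide, with O4-C11 rising to a double bond. The right-hand side joins no pair of atoms that was unconnected on the left. C1-C6, C1-C3, C5-C8 and C8-C7, drawn single on the left, gain double-bond character as bonds of the benzene ring. C6-C5 and C3-C7, drawn double on the left, become bonds of that ring as well.

The one changed group is on C3: hydrogen in the hydrogen member, a 4-nitrophenyl group in the 4-nitrophenyl member. On the left-hand side, C3 is an alkene carbon and an end of C1-C3 and C3-C7, and it is next to C1, an end of the broken C1-C11. It stands one atom away from neither end of C8-O4 directly: C7 lies between C3 and C8. On the right-hand side, the group is on the ring carbon C3, next to the fluorine-bearing C1.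

The reaction energies compared are electronic ones, from the single level B3LYP-D3(BJ)/def2-SVP; a reaction energy is, for both members, the difference between the separate, relaxed molecules of the two sides, left-hand side subtracted from right-hand side; a difference of 1.0 kcal/mol or less is too close to call; above that, the lower reaction energy is the more negative or less positive one; the four numbers rest on the structures optimised in the gas phase. In the gas phase, -53.5 kcal/mol is computed as the reaction energy of the hydrogen member, -51.2 kcal/mol as that of the 4-nitrophenyl member: a difference of 2.3 kcal/mol, and the hydrogen member lies lower. The hydrogen member's reaction energy in a conductor-like polarizable continuum model of toluene amounts to -51.6 kcal/mol, the 4-nitrophenyl member's to -49.4 kcal/mol: the hydrogen member is lower in reaction energy by 2.2 kcal/mol. The 4-nitrophenyl member's reaction energy less the hydrogen member's equals the energy of an exchange on paper, in which the 4-nitrophenyl member's reaction runs forwards and the hydrogen member's backwards. Putting the conductor-like model of toluene in place of the gas phase shifts the hydrogen member's reaction energy by +1.9 kcal/mol and the 4-nitrophenyl member's by +1.8 kcal/mol; the difference reads +2.3 kcal/mol in the gas phase and +2.2 kcal/mol in the conductor-like model of toluene and so changes by 0.1 kcal/mol. In this class, where 326 pairs of 245 reactions are counted, the median shift of a reaction energy is 1.6 kcal/mol in size, the median change of a difference 0.1 kcal/mol; eight in ten differences change by 0.3 kcal/mol or less; for the 247 pairs that can be ranked in the gas phase, the ranking in the conductor-like model of toluene is the same in 239, reversed in none and too close to call in 8; this pair was itself counted. On a further pair from this class, no correction is applied: the difference in the gas phase is taken over in the conductor-like model of toluene, and eight times out of ten that misses by 0.3 kcal/mol or less; the lower member stays the lower in 239 of 247 pairs that can be ranked; single reaction energies are shifted at least twice as much, 1.6 kcal/mol against 0.1 kcal/mol in the median; what is measured is the change of medium, not the error of the continuum model. In this pair the difference changes by 0.1 kcal/mol, within the rule's 0.3 kcal/mol; and the hydrogen member keeps the lower reaction energy from the gas phase to the conductor-like model of toluene.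

How often such an estimate holds was counted on some computed cases of the class; for further cases it may hold less often.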